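How does the step `O[C:1](O)=[O:4].C[CH2:9][O:8]N>>C[CH2:9][O:4][C:1](O)(O)[O:8]N` run from one end of its path to the other, and how high is its barrier?

On the left, C1 carries two hydroxyl groups and the doubly bonded oxygen O4. In the second partner, C9 is a methylene carbon that bears a methyl group and O8, and O8 carries the amino group. On the right, the two molecules are joined into one and nothing has left. C1 now has four single bonds to oxygen: two of them go to the untouched hydroxyl groups, one to O4 and one to O8. The ethyl group has passed from O8 to O4, and the amino group stays on O8.

Two bonds form and one breaks: O8-C1 forms, C9-O4 forms and C9-O8 breaks. In the same step C1-O4 drops to a single bond. C1, O4, C9 and O8 are the reacting atoms, and at the transition state they make up a ring of four atoms.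

From these structures alone, one would expect a high barrier. The forecaster judged the carbonyl oxygen a poor nucleophile. It reasoned that the oxygen leaving C9 would get only modest help from its amino group. The event would also have to pass through the ring of four atoms, where the forecaster mistakenly assumed that C9 must invert; such a ring holds O4 and O8 on the same side of C9, so the displacement is front-side.

The forecaster thought the addition of O8 to C1 the easier motion, because C1 should already be polarised toward nucleophiles. It reasoned that displacement at C9 would need O4 to become alkoxide-like beforehand. It expected O8-C1 to advance earlier and the substitution at C9 to lag behind. The transition state should sit roughly midway because the bonds around C9 would be comparably stretched. The forecaster pictured two recognisable stages through a single saddle: addition and then displacement.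

Now the calculation. The level is B3LYP-D3(BJ)/def2-SVP in the gas phase and the energies are given in electronic energy, unless something else is named; a barrier is counted from the complex of the two partners. By bond order is meant the Wiberg bond order in the IAO basis, by charge the IAO charge.

The three contacts to look at are O8-C1, C9-O4 and C9-O8, and at 3% of the stretch of the path in which the bonds change the electronic energy at B3LYP-D3(BJ)/def2-SVP in the gas phase is 15.6 kcal/mol above the complex of the two partners, with O8-C1 at 2.05 Å (bond order 0.14), C9-O4 at 2.60 Å (0.01), C9-O8 at 1.45 Å (0.92).

Where does the transition state lie, and how high is it? The transition state comes at 60% of the stretch of the path in which the bonds change. The calculation finds a barrier in electronic energy above the complex of the two partners at B3LYP-D3(BJ)/def2-SVP in the gas phase that comes to 73.3 kcal/mol. Beside it stands a barrier in electronic energy above the complex of the two partners at ωB97M-V/def2-TZVP//B3LYP-D3(BJ)/def2-SVP in the gas phase that comes to 75.4 kcal/mol. On the height, the blind forecast of 50.0 kcal/mol for the barrier in electronic energy above the complex of the two partners at B3LYP-D3(BJ)/def2-SVP in the gas phase came out 23.3 kcal/mol too low. Regarding the place of the saddle point, the blind forecast that the transition state would be central holds: judged by how far the bond changes have come, the transition state is central.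

Do the bonds change together or one after the other? The answer lies in the point at which each bond reaches the middle of its change. O8-C1 reaches half of its change at 45% of the stretch of the path in which the bonds change, and C9-O8 reaches half of its change at 52% of that stretch. For the new bond to the ethyl group, C9-O4 reaches half of its change at 67% of that stretch. The saddle point itself gives a second view of the three bonds. At the transition state, O8-C1 is further along than C9-O4, and C9-O8 is further along than C9-O4 at the transition state. The sequence: the blind forecast that O8-C1 would change before C9-O4 along the path has the numbers leaning in its favour: they put O8-C1 ahead, though not by enough on every measure for a firm call. The forecast that the path would run in two stages does not hold: the path runs in one stage.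

On the other side of the saddle point the atom to look at is C9 with its two oxygen partners, and at 75% of the stretch of the path in which the bonds change the electronic energy at B3LYP-D3(BJ)/def2-SVP in the gas phase is 66.1 kcal/mol above the complex of the two partners, with O8-C1 at 1.48 Å (bond order 0.78), C9-O4 at 1.98 Å (0.60), C9-O8 at 2.18 Å (0.14). At 75% of that stretch the path is not yet at its end: the energy there lies 54.2 kcal/mol above the minimum at the product end of the path. The step has an 11.9 kcal/mol reaction energy in electronic energy between the minima at the two ends of the path at B3LYP-D3(BJ)/def2-SVP in the gas phase.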